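`N#C[C:3]1=[CH:8][CH2:4][S:5](=O)(=O)[CH2:10][CH:7]=[CH:9]1>>N#C/[C:3]([CH:8]=[CH2:4])=[CH:9]/[CH:7]=[CH2:10].O=[S:5]=O`

`O=[N+]([O-])c1ccc([C:3]2=[CH:8][CH2:4][S:5](=O)(=O)[CH2:10][CH:7]=[CH:9]2)cc1>>O=[N+]([O-])c1ccc(/[C:3]([CH:8]=[CH2:4])=[CH:9]/[CH:7]=[CH2:10])cc1.O=[S:5]=O`

The pair shown is made of two reactions of a single class: from left to right as drawn, a cheletropic loss of sulfur dioxide from a 2,7-dihydrothiepine 1,1-dioxide to a hexa-1,3,5-triene whose middle double bond is cis along the chain each time.

In the cyano member and the 4-nitrophenyl member alike, the left-hand side is one seven-membered ring of six carbon atoms and one sulfur atom, and the sulfur carries two oxygen atoms. S5 stands between the methylene carbons C4 and C10, and the ring runs on from C4 through C8, C3, C9 and C7 to C10, with double bonds at C8-C3 and C9-C7. Each right-hand side consists of two molecules: sulfur dioxide, which holds S5, and an open chain of the six carbons in the order C4, C8, C3, C9, C7, C10. C4-S5 and C10-S5 are gone, so the ring is open. C4-C8, C3-C9 and C7-C10 each rise to a double bond; C8-C3 and C9-C7 each drop to a single bond. The one group changed is the substituent on C3: a cyano group, joined through its carbon, in the cyano member, and a 4-nitrophenyl group, joined through the ring carbon opposite the nitro group, in the 4-nitrophenyl member. On the left-hand side the group stands on an atom of C8-C3 and C3-C9, and C3 is bonded to none of C4, C10 and S5: C8 lies between C3 and C4, and C9 and C7 lie between C3 and C10. On the right-hand side the group stands on C3 as an inner carbon of the chain, singly bonded to C8 and doubly bonded to C9.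

What is compared throughout is the electronic reaction energy in the gas phase; reaction energies are ranked with their signs, the more negative being the lower, and not ranked at 1.0 kcal/mol or less apart; the structures of reactants and products were optimised once, at B3LYP-D3(BJ)/def2-SVP, and both levels use them; right-hand side less left-hand side, taken between the separate, relaxed molecules of the two sides: that is either member's reaction energy. The cyano member's reaction energy at B3LYP/def2-SVP amounts to -0.1 kcal/mol, the 4-nitrophenyl member's to 4.0 kcal/mol; the two differ by 4.1 kcal/mol, with the cyano member the lower. The cyano member has a reaction energy of 8.8 kcal/mol at B3LYP-D3(BJ)/def2-SVP, the 4-nitrophenyl member one of 12.8 kcal/mol; the two differ by 4.0 kcal/mol, with the cyano member the lower. Subtracting the cyano member's reaction energy from the 4-nitrophenyl member's gives the energy of a formal exchange: the 4-nitrophenyl member's reaction forwards, the cyano member's backwards. The shifts from B3LYP/def2-SVP to B3LYP-D3(BJ)/def2-SVP are +8.9 kcal/mol (the cyano member) and +8.8 kcal/mol (the 4-nitrophenyl member); with its sign, the difference is +4.1 kcal/mol before and +4.0 kcal/mol after the change, 0.1 kcal/mol apart. For 128 pairs from 92 reactions of the class, a pair's difference changes by a median of 0.2 kcal/mol, against 8.8 kcal/mol for a reaction energy alone, both as sizes; in eight pairs out of ten the change is 0.6 kcal/mol or less; of 82 pairs with a lower member at B3LYP/def2-SVP, that member is still the lower at B3LYP-D3(BJ)/def2-SVP in 75, the other one in none, and the call is too close in 7; this pair was itself counted. For a pair of the class that was not counted, the difference at B3LYP/def2-SVP is kept as the estimate at B3LYP-D3(BJ)/def2-SVP, with 0.6 kcal/mol either way covering eight cases out of ten; in 75 of the 82 ranked pairs the lower member stays the same; one reaction energy alone shifts by 8.8 kcal/mol in the median, at least double the 0.2 kcal/mol of a difference; agreement between the two settings is counted; the accuracy of either level is a separate matter. Held against that rule, this pair's difference changes by 0.1 kcal/mol, within the rule's 0.6 kcal/mol; at B3LYP/def2-SVP as at B3LYP-D3(BJ)/def2-SVP, the lower reaction energy belongs to the cyano member.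

How often such an estimate holds was counted on some computed cases of the class; for further cases it may hold less often.

The reaction energies are better taken from ωB97M-V/def2-TZVP, which on the same geometries gives +17.0 kcal/mol for the cyano member and +20.8 kcal/mol for the 4-nitrophenyl member.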